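The drawing of the step, `C/[CH:7]=[N+:2](/C)[O-:4].C[C:3](C)=[CH:5]OC(F)(F)F>>C[C@@H:7]1[N:2](C)[O:4][C:3](C)(C)[C@@H:5]1OC(F)(F)F`, already tells which groups stand on the reacting atoms. In the nitrone `C/[CH:7]=[N+:2](/C)[O-:4]`, C7 carries a methyl group and a hydrogen and is doubly bonded to N2; N2 holds the formal positive charge and carries a second methyl group as well as O4, which holds the formal negative charge. C7 and O4 are the two ends of the chain C7, N2, O4. In the alkene `C[C:3](C)=[CH:5]OC(F)(F)F`, C3 carries two methyl groups and is doubly bonded to C5, and C5 carries a hydrogen and the trifluoromethoxy group, attached through its oxygen. The two ends of the alkene therefore differ: C3 has two carbon substituents and no hydrogen, whereas C5 has one hydrogen and one oxygen substituent.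

The step drawn here, read from left to right, is a 1,3-dipolar cycloaddition of a nitrone to an alkene.

The product `C[C@H:7]1[C@@H:5](OC(F)(F)F)[C:3](C)(C)[O:4][N:2]1C` shows what must change. Two new bonds are drawn, C7-C5 and O4-C3, and a ring closes that holds five atoms: C7, N2, O4, C3 and C5. C7-N2 drops to a single bond, and C5-C3 drops to a single bond. C7 and N2 keep their methyl groups, C3 keeps both of its methyl groups, and C5 keeps its trifluoromethoxy group; in the ring, O4 now lies next to C3, and C7 next to C5. The path in the calculation is the exo one, with the trifluoromethoxy group as the reference group.

What follows is electronic energy at B3LYP-D3(BJ)/def2-SVP in the gas phase, with each barrier counted from the complex of the two partners, wherever nothing else is named. Charges are IAO charges and bond orders are Wiberg bond orders in the IAO basis. The path runs in one stage.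

The pairs of atoms to watch are C7 with C5 and O4 with C3. At 1% of the stretch of the path in which the bonds change, the electronic energy at B3LYP-D3(BJ)/def2-SVP in the gas phase is 11.1 kcal/mol above the complex of the two partners, with C7-C5 at 2.79 Å (bond order 0.04), O4-C3 at 2.53 Å (0.05).

Where does the transition state lie? The transition state comes at 49% of the stretch of the path in which the bonds change.

How high is the barrier? The climb comes out as a barrier of 22.4 kcal/mol at B3LYP-D3(BJ)/def2-SVP in the gas phase, in electronic energy, above the complex of the two partners. A second level of theory gives a barrier of 25.3 kcal/mol at ωB97M-V/def2-TZVP//B3LYP-D3(BJ)/def2-SVP in the gas phase, in electronic energy, above the complex of the two partners.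

How far have the forming bonds come at the transition state? At the transition state the two forming bonds stand, on average, at 38% of their change in bond order; under 40% counts as early and over 60% as late, so it is early; the per cent of the stretch measures something else, the place on the way.

What are the distances and bond orders of C7-C5 and O4-C3 at that point? At 49% of the stretch of the path in which the bonds change, the electronic energy at B3LYP-D3(BJ)/def2-SVP in the gas phase is 22.4 kcal/mol above the complex of the two partners, with C7-C5 at 2.22 Å (bond order 0.38), O4-C3 at 2.10 Å (0.34). At 49% of that stretch the path is not yet at its end: the energy there lies 39.3 kcal/mol above the minimum at the product end of the path. The calculation finds a -16.9 kcal/mol reaction energy at B3LYP-D3(BJ)/def2-SVP in the gas phase, in electronic energy, between the minima at the two ends of the path.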